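Groups first, in `COC[C:7]1=[CH:9][CH2:4][N:1]=[N:8][C@@H:2]1c1ccccc1>>COC/[C:7]([CH:9]=[CH2:4])=[CH:2]/c1ccccc1.[N:1]#[N:8]`: C2 carries a phenyl group and is bonded to N8, C7 carries a methoxymethyl group, and C4 is a methylene bonded to N1. The ring of the reactant has six atoms, four carbons and two nitrogens. N1 and N8 share a double bond, and so do C7 and C9. C4-N1 and C2-N8 break, dinitrogen leaves, C4-C9 and C7-C2 gain double-bond character, and C9-C7 drops to a single bond.

The step drawn here, read from left to right, is a retro-Diels-Alder loss of dinitrogen from a 3,6-dihydropyridazine to a diene.

The forecaster reasoned, mistakenly, that this ring should give up dinitrogen more easily than a bicyclic analogue that cannot flatten; in fact such a loss goes through a boat, a shape that a bridged analogue already has. It expected the phenyl group on C2 to trim the barrier further by spreading out the radical or cationic character building there. The forecaster expected the reaction energy to gain from trading two carbon-nitrogen single bonds for a nitrogen-nitrogen triple bond and an extra carbon-carbon pi bond. The conjugated product should add to that gain.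

Now for the energies: unless something else is named, an energy here is an electronic energy at ωB97M-V/def2-TZVP on geometries from B3LYP-D3(BJ)/def2-SVP in the gas phase, and a barrier is counted from the reactant at its lowest located minimum. How high is the saddle point? The calculation finds a barrier in electronic energy above the reactant at its lowest located minimum at ωB97M-V/def2-TZVP//B3LYP-D3(BJ)/def2-SVP in the gas phase that comes to 13.3 kcal/mol. The blind forecast of 22.0 kcal/mol for the barrier in electronic energy above the reactant at its lowest located minimum at ωB97M-V/def2-TZVP//B3LYP-D3(BJ)/def2-SVP in the gas phase came out 8.7 kcal/mol too high.

Next, the kind of energy, starting from that bare electronic value. Zero-point energy is the vibrational energy a molecule holds even in its lowest state. With that term included, the step shows a barrier in electronic energy with zero-point energy above the reactant at its lowest located minimum at ωB97M-V/def2-TZVP//B3LYP-D3(BJ)/def2-SVP in the gas phase that comes to 11.2 kcal/mol. Enthalpy brings a barrier in enthalpy above the reactant at its lowest located minimum at ωB97M-V/def2-TZVP//B3LYP-D3(BJ)/def2-SVP in the gas phase that comes to 11.5 kcal/mol. The harmonic treatment of free energy yields a barrier in free energy (harmonic, 1 atm) above the reactant at its lowest located minimum at ωB97M-V/def2-TZVP//B3LYP-D3(BJ)/def2-SVP in the gas phase that comes to 11.1 kcal/mol. Switching the standard state brings a barrier in free energy (harmonic, 1 M) above the reactant at its lowest located minimum at ωB97M-V/def2-TZVP//B3LYP-D3(BJ)/def2-SVP in the gas phase that comes to 11.1 kcal/mol. Handling the low modes as Grimme does yields a barrier in free energy (low modes after Grimme, 1 atm) above the reactant at its lowest located minimum at ωB97M-V/def2-TZVP//B3LYP-D3(BJ)/def2-SVP in the gas phase that comes to 11.1 kcal/mol. With the standard state switched again, the step has a barrier in free energy (low modes after Grimme, 1 M) above the reactant at its lowest located minimum at ωB97M-V/def2-TZVP//B3LYP-D3(BJ)/def2-SVP in the gas phase that comes to 11.1 kcal/mol. Going from electronic energy to free energy (low modes after Grimme, 1 atm) at B3LYP-D3(BJ)/def2-SVP in the gas phase lowers the barrier, counted from the reactant at its lowest located minimum, by 2.2 kcal/mol.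

Where does the count start? All of the barriers so far share one zero, the one named at the top of these energies. The path's own end supplies a barrier in electronic energy above the minimum at the reactant end of the path at ωB97M-V/def2-TZVP//B3LYP-D3(BJ)/def2-SVP in the gas phase that comes to 13.3 kcal/mol.

Last, where the step leads. The step shows a reaction energy in electronic energy between the minima at the two ends of the path at ωB97M-V/def2-TZVP//B3LYP-D3(BJ)/def2-SVP in the gas phase that comes to -35.6 kcal/mol. It also has a reaction energy in electronic energy between the minima at the two ends of the path at B3LYP-D3(BJ)/def2-SVP in the gas phase that comes to -31.5 kcal/mol. The two sides show a reaction energy in electronic energy between the separate, relaxed molecules of the two sides at ωB97M-V/def2-TZVP//B3LYP-D3(BJ)/def2-SVP in the gas phase that comes to -37.1 kcal/mol. The blind forecast of -46.0 kcal/mol for the reaction energy in electronic energy between the separate, relaxed molecules of the two sides at ωB97M-V/def2-TZVP//B3LYP-D3(BJ)/def2-SVP in the gas phase came out 8.9 kcal/mol too low.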